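`O=c1o[cH:3][c:5](C(F)(F)F)[cH:1][cH:6]1.Br[C:8]#[CH:7]>>O=C1O[C@@H:3]2[C:5](C(F)(F)F)=[CH:1][C@H:6]1[C:8](Br)=[CH:7]2`

`O=c1o[cH:3][c:5](C(F)(F)F)[cH:1][cH:6]1.[CH:8]#[CH:7]>>O=C1O[C@@H:3]2[C:5](C(F)(F)F)=[CH:1][C@H:6]1[CH:8]=[CH:7]2`

The two reactions shown share their class: either one, taken from left to right as drawn, is a Diels-Alder reaction of a 2-pyrone with an alkyne.

Same in both: the left-hand side holds the pyrone, its ring made of the ring oxygen, the carbonyl carbon and C3, C5, C1 and C6, with the trifluoromethyl group on C5. Its partner is an alkyne of two carbons, C7 and C8, with a hydrogen atom on C7. In the bromo member C8 carries a bromine atom; in the hydrogen member C8 carries a hydrogen atom. That is the one group that changes, and on the left-hand side it sits directly on a reacting atom, at one end of the triple bond.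

Right-hand side, each member: one molecule, a bicycle. Two bonds are new, C6-C8 and C3-C7, and no bond is gone outright. C1-C5 rises to a double bond. C6-C1 and C5-C3 each drop to a single bond, and C8-C7 drops from a triple to a double bond. The ring oxygen and the carbonyl carbon now form the bridge between C3 and C6. The changed group stays on C8, now a ring carbon bonded to C6 and doubly bonded to C7, so on this side too it sits on an atom whose bonds change.

Two reaction energies within 1.0 kcal/mol of each other are too close to call; otherwise the more negative one is named as the lower; the reaction energies compared come from the single level B3LYP-D3(BJ)/def2-SVP, for the gas phase; reactants and products keep the structures optimised at B3LYP-D3(BJ)/def2-SVP, where their harmonic frequencies are computed as well; a reaction energy is, for both members, the difference between the separate, relaxed molecules of the two sides, left-hand side subtracted from right-hand side; each free energy is that of ideal gases at 1 atm and 298.15 K; both reactions join two molecules into one; the entropy lost with the free motion of two molecules enters only the free energy, with a plus sign.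

Taken in electronic energy, the reaction energy is -43.9 kcal/mol in the bromo member's case and -39.7 kcal/mol in the hydrogen member's; the bromo member's reaction energy is the lower of the two, by 4.2 kcal/mol.

For the reaction energy in free energy the calculation returns -27.4 kcal/mol for the bromo member and -23.3 kcal/mol for the hydrogen member; the difference comes to 4.1 kcal/mol, and the lower value belongs to the bromo member.

Run the hydrogen member's reaction forwards and the bromo member's backwards, on paper: the energy of that exchange is the hydrogen member's reaction energy less the bromo member's.

On going from electronic energy to free energy the reaction energy of the bromo member shifts by +16.5 kcal/mol, the one of the hydrogen member by +16.4 kcal/mol; the difference between the two changes by 0.1 kcal/mol, from +4.2 kcal/mol to +4.1 kcal/mol.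

For 533 pairs from 315 reactions of the class, 0.6 kcal/mol is the median size of a difference's change, 17.9 kcal/mol that of a reaction energy's shift; in eight pairs out of ten the change is 1.9 kcal/mol or less; a lower member is named in electronic energy in 414 pairs; in free energy that member stays lower in 359, gives way in 2, and the call is too close in 53; this pair is part of that count.

On a further pair from this class, estimate the difference in free energy by the one in electronic energy; eight times out of ten the two lie within 1.9 kcal/mol; in 359 of the 414 ranked pairs the lower member stays the same; for a single reaction energy the median shift is 17.9 kcal/mol, two times the difference's 0.6 kcal/mol or more; what is measured is the change of the kind of energy, not the error of the harmonic treatment.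

Carried over unchanged, this pair's difference would be off by 0.1 kcal/mol, within the 1.9 kcal/mol allowed; the bromo member stays the lower member, in electronic energy and in free energy.

How often such an estimate holds was counted on some computed cases of the class; for further cases it may hold less often.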